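I begin with the groups around the reacting atoms: `C1[C@H](CN)[C@H]1c1c(OCC2CC2)ccc(OC[CH:1]=[CH2:2])[c:9]1>>C1[CH:1][CH2:2][c:9]2c(c(OCC3CC3)ccc2O1)[C@H]1C[C@@H]1CN`. C9 is the aryl carbon with the open valence. One of its ring neighbours carries the oxygen of the allyl ether. The other carries the cyclopropane ring with its aminomethyl arm. C1 and C2 are the two alkene carbons of the allyl group. C2 is the terminal one, and C1 is joined to the methylene next to that oxygen. Read left to right, the step is a six-membered ring closure by an aryl radical onto an allyl group.

Now I list the bond changes. One bond forms as drawn, and it is C2-C9. C2-C1 drops to a single bond. No bond breaks as drawn. In the product, the unpaired electron is drawn on C1. The cyclopropane ring and the amine are drawn unchanged on both sides, so I set them aside.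

That leaves me two questions about the transition state. How far apart are C2 and C9 there? How long is the alkene bond there? The saddle point shows C2-C9 of length 2.32 Å at the saddle point, beside C2-C1 of length 1.35 Å at the saddle point. I set these against the two other pictures. For the alkene bond I have C2-C1 measuring 1.32 Å at the reactant end of the path, and then C2-C1 at 1.48 Å at the path's end. The new bond has a C2-C9 length of 1.51 Å at the path's product end.

I am done with the geometry. How high is the barrier? For the energies, gas-phase electronic energy is meant, counted from the minimum on the reactant side. OrbMol v2 (a neural network potential) gave both geometries and energies. This step has a 7.7 kcal/mol barrier. Where does the step finish? The ring closure carries a reaction energy that comes to -36.0 kcal/mol between the minima at either end. The barrier comes from a single starting conformer. The potential mimics ωB97M-V/def2-TZVPD.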